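What barrier does the step `c1(oc(-c2ccc(cc2)Cl)nc1C(C)(C)[C:2](=O)[O-:8])-c1occc1.c1cc([CH2:3][Br:6])ccc1F>>c1cc(ccc1Cl)-c1oc(-c2occc2)c(n1)C(C)([C:2](=O)[O:8][CH2:3]c1ccc(F)cc1)C.[Br-:6]` have, and how long are its two changing bonds at the saddle point?

The forecaster pictured O8 attacking C3 from the side opposite the bromine. The forecaster reasoned that a charge shared over two oxygens should make the carboxylate a restrained nucleophile. The forecaster assumed that the quaternary carbon beside C2 would cost little at a distance of two atoms from O8. The forecaster expected a small cost at the primary carbon C3. The forecaster argued that the aromatic ring should help the transition state through overlap with the developing p orbital at C3. The forecaster judged the para fluorine to have little net effect. It reasoned that the bound partners must give up some attractive contacts, so a real central barrier should remain. The forecaster expected a step that releases energy to have an early transition state, but a benzylic system might loosen it. The forecaster concluded that C3-Br6 should stretch by a limited amount and that O8-C3 should remain long against its final length.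

The step is a halide displacement at carbon by a carboxylate.

In the reactants, O8 carries the formal negative charge of the carboxylate group on C2 of the substrate, and C3 is the methylene carbon that joins Br6 to the fluorinated ring. In the products, O8 is bonded to C3 within an ester group, and Br6 stands alone as bromide. So O8-C3 forms and C3-Br6 breaks.

Both energies and geometries were obtained with a neural network potential, OrbMol v2.

For the energies, values are gas-phase free energy (low modes after Grimme, 298 K, 1 atm), measured from the complex of the two partners, where nothing else is named.

The step has a 13.8 kcal/mol barrier. The blind guess of 11.0 kcal/mol for the barrier proved 2.8 kcal/mol too low. The path was traced from a single initial conformer.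

For the bonding, the charges and the Wiberg bond orders are from GFN2-xTB. The saddle point carries a bond order of 0.28 for O8-C3 at the saddle, a bond order of 0.50 for C3-Br6 and a bond order of 1.40 for C2-O8.

Now the geometry of the breaking bond: the calculation yields C3-Br6 at 1.98 Å at the start of the path and a C3-Br6 distance of 2.46 Å in the transition state. The guess of 2.38 Å for C3-Br6 turned out 0.08 Å too short.

The bond that forms shows O8-C3 at 1.45 Å at the path's product end and an O8-C3 distance of 2.07 Å at the saddle. The forecast of 2.03 Å for O8-C3 lay 0.04 Å too short. The potential was fitted to ωB97M-V/def2-TZVPD.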